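Begin at the reactant end of the path, before any bond has started to change. You have two separate molecules in front of you, and the whole step, with labels on the reacting atoms, runs `C/[CH:5]=[O+:7]/[O-:3].O=[N+]([O-])/[CH:9]=[CH:1]/C1CC1>>C[C@H:5]1[O:7][O:3][C@H:9]([N+](=O)[O-])[C@H:1]1C1CC1`. As drawn, from left to right, this step is a 1,3-dipolar cycloaddition of a carbonyl oxide to an alkene.

Start with the carbonyl oxide, `C/[CH:5]=[O+:7]/[O-:3]`. What is it made of? Its reacting part is a row of three atoms: C5, O7 and O3. C5 carries a methyl group and one hydrogen and is drawn with a double bond to O7. O7 bears the formal positive charge and is joined by a single bond to O3, which bears the formal negative charge and ends the chain.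

Now the alkene, `O=[N+]([O-])/[CH:9]=[CH:1]/C1CC1`. Its double bond joins C9 and C1. C9 carries the nitro group and one hydrogen. C1 carries a cyclopropyl group, a three-membered carbon ring attached by one ring carbon, and one hydrogen. So each alkene carbon bears one group, and the carbon of the carbonyl oxide bears a third. O3 bears nothing beyond its bond to O7.

Which bonds have to form? Look at the two ends of the row, C5 and O3, and at the two alkene carbons. Two bonds form: C5-C1 joins the carbon end to the alkene carbon with the cyclopropyl group, and O3-C9 joins the oxygen end to the alkene carbon with the nitro group. Does anything break? The drawing has no bond that breaks. Meanwhile, C5-O7 drops to a single bond, and C1-C9 drops to a single bond. The two oxygens stay joined to each other throughout.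

Where does that leave you at the product end? With one molecule, `C[C@H:5]1[O:7][O:3][C@H:9]([N+](=O)[O-])[C@H:1]1C1CC1`. Walk round its five-membered ring: C5, O7, O3, C9, C1, and back to C5. It holds two neighbouring oxygens and three carbons. The methyl group stands on C5, next to O7 and C1. The nitro group stands on C9, next to O3 and C1. The cyclopropyl group stands on C1, between C5 and C9, so the three groups occupy three neighbouring ring carbons. Each of these carbons keeps its one hydrogen, and each is drawn as a stereocentre. The formal charges on O7 and O3 are gone, and the nitro group keeps its own as drawn.

Energies are electronic, at B3LYP-D3(BJ)/def2-SVP in the gas phase, counted from the complex of the two partners; how far a bond has come means the share made of its change in Wiberg bond order between the path's two ends. 2.9 kcal/mol is the barrier, -50.9 kcal/mol the reaction energy. At the saddle point C5-C1 measures 2.32 Å (bond order 0.26) and O3-C9 measures 2.22 Å (bond order 0.24). 22%: so far, on the mean, the two forming bonds have come at the saddle point; over 105 steps of the class, computed alike, the median is 21%, and the middle eight tenths run from 18% to 28%: this step lies inside that span. Up to a reaction energy of -52.4 kcal/mol, their median, these steps make up the more downhill half, with saddle points at a median of 20%; the other half at 25%: in this class the bonds have come less far at the saddle points of the more downhill steps; this step is of the less downhill half. Three classes computed alike, in the order of their median reaction energies, each with that median and with the median of how far the bonds have come at its saddle points: this step's own class, 105 steps: -52.4 kcal/mol, 21%; 72 steps of the kind a 1,3-dipolar cycloaddition of a nitrile oxide to a carbonyl group: -27.9 kcal/mol, 30%; 381 steps of the kind a [1,7]-sigmatropic hydrogen shift: -0.7 kcal/mol, 50%. On a next step of this step's class allow for 7 points to either side of the class's median: eight of ten or more of its steps lie within that; less far the more downhill that next step is.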